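`Cl[c:7]1o[cH:2][cH:3][cH:5]1.C[N:6]=[O:4]>>C[N:6]1[C@@:7]2(Cl)O[C@H:2]([CH:3]=[CH:5]2)[O:4]1`

Of the nitrogen and the oxygen of the nitroso group, and the four carbon atoms of the furan ring, whose charge changes most toward the negative on the way to the transition state?

As drawn, a furan bearing chlorine next to its ring oxygen meets a nitroso compound whose nitrogen bears a methyl group. Two bonds form, C7-N6 and C2-O4, and the product is a bicycle bridged by the former furan oxygen. For the names, partner A is `Cl[c:7]1[cH:5][cH:3][cH:2]o1`, which bears C2, C3, C5 and C7, and partner B is `C[N:6]=[O:4]`, which bears O4 and N6. In the calculation, where the path begins, the two partners lie side by side in one complex.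

In e, and in the order reactant end of the path, transition state, product end, the labelled atoms bear these IAO charges, at B3LYP-D3(BJ)/def2-SVP: C7 0.12, 0.26, 0.28; C5 -0.22, -0.19, -0.17; C3 -0.19, -0.18, -0.17; C2 0.03, 0.14, 0.26; N6 0.08, 0.03, -0.09; O4 -0.24, -0.38, -0.33.

O4 is the terminal oxygen of the nitroso group, joined in the drawing to N6 alone, and the largest shift toward negative charge among the labelled atoms on the way to the transition state is O4's: 0.14 e. C7 is the ring carbon that bears the chlorine and sits beside the furan oxygen; the largest shift toward positive charge among the labelled atoms on the way to the transition state is C7's: 0.14 e. For the furan with all its atoms, chlorine included, the computed charges show that partner A as a whole bears a net charge of +0.24 e at the transition state: it has given up that much negative charge to the other partner.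

Once more in the order reactant end of the path, transition state, product end, the bonds that change have these Wiberg orders (IAO basis, at B3LYP-D3(BJ)/def2-SVP): C7-N6 0.01, 0.74, 0.93; C2-O4 0.01, 0.36, 0.91; C5-C3 1.25, 1.53, 1.87; C7-C5 1.58, 1.07, 0.98; C3-C2 1.63, 1.32, 0.98; N6-O4 1.91, 1.28, 0.95.

The reacting atoms form a ring of six atoms at the endo transition state. C7-N6 lies on the chlorinated side of the furan and C2-O4 on the side where the ring carbon bears hydrogen; at the transition state C7-N6, which forms, has gone through 80% of its change in bond order, the most among the bonds that form or break, and C2-O4, which forms, through 39%, the least.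

Added up over the changing bonds that end at one atom, the Wiberg orders at the reactant end of the path, at the transition state and at the product end come to: O4 (C2-O4 and N6-O4): 1.92, 1.64, 1.86, lowest at the transition state; C7 (C7-N6 and C7-C5): 1.59, 1.81, 1.91, at the transition state neither lowest nor highest by as much as 0.10.

For the joining of the furan carbons to the nitroso group, the calculation finds a barrier in electronic energy above the separated molecules at ωB97M-V/def2-TZVP//B3LYP-D3(BJ)/def2-SVP in the gas phase that comes to 18.0 kcal/mol.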